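Let us put the reaction on the board, with the 2-fluorophenyl member as drawn: `C1CC1[N+:6](=[CH2:9])[O-:4].Fc1ccccc1[C:1]#[CH:3]>>Fc1ccccc1[C:1]1=[CH:3][CH2:9][N:6](C2CC2)[O:4]1`. On one side stands the nitrone `C1CC1[N+:6](=[CH2:9])[O-:4]`, with a cyclopropyl group and oxygen O4 on N6, and a bare methylene end at C9. Beside it stands the terminal alkyne `Fc1ccccc1[C:1]#[CH:3]`: C3 carries only hydrogen, and C1 carries the aryl ring. Across the arrow, C9-C3 forms, O4-C1 forms, C1-C3 drops to a double bond, and C9-N6 drops to a single bond, closing a five-membered ring.

Now we make our one change. We keep the nitrone and swap the aryl ring for pentafluorophenyl, which gives `Fc1c(F)c(F)c([C:1]#[CH:3])c(F)c1F`. The change stands directly on C1, an atom that gains a bond. The 2-fluorophenyl ring has one fluorine beside the attachment point; the pentafluorophenyl ring has two there, and three others around the ring.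

What would one expect from these structures alone? The forecaster reasoned that the nitrone would donate into the empty orbital of the alkyne. It expected the lone fluorine to leave the alkyne only mildly electron-poor. The forecaster reasoned that five fluorines would pull density out of the ring and the triple bond, and that this would lower the empty orbital of the alkyne. The two fluorines beside C1 might repel the incoming nitrone, but the forecaster judged that the electronic pull would outweigh this penalty. The forecaster expected the pentafluorophenyl alkyne to have the lower barrier, and it guessed a definite size for the gap.

Unless the sentence names something else, read every energy as electronic energy at ωB97M-V/def2-TZVP on geometries from B3LYP-D3(BJ)/def2-SVP in the gas phase and every barrier as measured from the separated molecules. The blind forecast that the pentafluorophenyl member would have the lower barrier holds: the barrier in electronic energy above the separated molecules at ωB97M-V/def2-TZVP//B3LYP-D3(BJ)/def2-SVP in the gas phase for the pentafluorophenyl member, 11.5 kcal/mol, is lower than that for the 2-fluorophenyl member, 13.1 kcal/mol. On the spacing of the two members, the blind forecast of 2.5 kcal/mol for the gap by which the pentafluorophenyl member would lie below the other, both barriers taken in electronic energy above the separated molecules at ωB97M-V/def2-TZVP//B3LYP-D3(BJ)/def2-SVP in the gas phase, came out 0.9 kcal/mol too large, which counts as a hit. Taken from one member to the other, the barrier in electronic energy above the separated molecules at ωB97M-V/def2-TZVP//B3LYP-D3(BJ)/def2-SVP in the gas phase of the 2-fluorophenyl member lies 1.6 kcal/mol above that of the pentafluorophenyl member.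

Now we go to each member's transition state, where the reacting atoms C1, C3, C9, N6 and O4 form a ring of five atoms. Bond orders are Wiberg bond orders in the IAO basis, at B3LYP-D3(BJ)/def2-SVP. The change stands on C1. We ask about O4-C1 and then C9-C3: how long each is, and how far each has come. The two members are about the same in the C9-C3 distance, the O4-C1 distance, the share of its change in bond order that C9-C3 has made and the share of its change in bond order that O4-C1 has made, all at the transition state.

Inside each member we set the two new bonds against each other. C9-C3 is further along than O4-C1 at the transition state of the 2-fluorophenyl member. C9-C3 is further along than O4-C1 at the transition state of the pentafluorophenyl member. And where on the path do these saddle points sit? The transition state is early in both members.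

Where does the step end? We draw the products `Fc1ccccc1[C:1]1=[CH:3][CH2:9][N:6](C2CC2)[O:4]1` and `Fc1c(F)c(F)c([C:1]2=[CH:3][CH2:9][N:6](C3CC3)[O:4]2)c(F)c1F`, each with the cyclopropyl group on N6 and the aryl ring on C1. The reaction energy in electronic energy between the separate, relaxed molecules of the two sides at ωB97M-V/def2-TZVP//B3LYP-D3(BJ)/def2-SVP in the gas phase for the pentafluorophenyl member, -51.1 kcal/mol, is higher than that for the 2-fluorophenyl member, -53.1 kcal/mol. To finish, we take the two barriers once more, where the barrier in electronic energy above the separated molecules at B3LYP-D3(BJ)/def2-SVP in the gas phase for the 2-fluorophenyl member, 6.1 kcal/mol, is higher than that for the pentafluorophenyl member, 4.5 kcal/mol.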